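Reactant end of the path, every bond still as drawn, and the whole step with its labels: `CCC(=O)c1ccc[n:1][c:2]1[N:3]=[N+:8]=[N-:5]>>CCC(=O)c1ccc[n:1]2[c:2]1[n:3][n:8][n:5]2`. As drawn, from left to right, this step is an azide-tetrazole ring closure.

Notes on the left-hand molecule, atom by atom. It is a pyridine ring, six ring atoms, five carbons and one nitrogen, with two substituents on neighbouring ring carbons. N1 is the ring nitrogen. It bears no group at all: it is bonded to C2 and to a ring carbon that has a hydrogen. C2 is the ring carbon next to N1, and it bears the azide group, a chain of three nitrogens: N3 sits on C2, then comes N8 in the middle, then N5 at the free end. The chain is drawn with two double bonds, a formal positive charge on N8 and a formal negative charge on N5. The other ring neighbour of C2 is a carbon bearing a propanoyl group, a ketone whose carbonyl carbon is bonded to the ring and carries an ethyl group. So the propanoyl group stands on the atom next to C2, and on none of the labelled atoms themselves. The remaining three ring carbons carry hydrogens and nothing else.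

Now the right-hand molecule. It keeps the pyridine carbons and the propanoyl group, and it has a second ring fused to the first. That new ring has five members, four nitrogens and one carbon, and it shares one edge with the six-membered ring. Going round it, the atoms are N1, C2, N3, N8 and N5, and the shared edge is the link between N1 and C2. The product is drawn with no formal charges.

What has to change between the two drawings: N1-N5 forms, joining the ring nitrogen to the free end of the azide chain. That is the one new bond. As drawn, nothing breaks: every atom keeps the neighbours it had, and reactant and product are isomers. C2-N3 gains double-bond character, as the drawn ring of the product allows. No hydrogen moves, and the propanoyl group stays where it was, now beside the fused edge.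

At B3LYP-D3(BJ)/def2-SVP in the gas phase: electronic energies, counted from the minimum at the reactant end of the path; a bond's progress is the share made of its change in Wiberg bond order between the path's two ends. This step's barrier is 19.0 kcal/mol and its reaction energy -0.9 kcal/mol. The saddle point has N1-N5 at 2.02 Å (bond order 0.41). The 382 steps of its class, computed alike, have a median of 36% for how far the forming bond has come at the saddle point, and eight of ten lie between 23% and 39%; here it is 34%: this step lies inside that span. Halved at the median of their reaction energies, +0.9 kcal/mol, these steps show a median of 25% at the saddle points of the half with the lower reaction energies and of 38% in the other half: in this class the bonds have come less far at the saddle points of the steps with the lower reaction energies; this step is of the half with the lower reaction energies. Three classes, computed alike and ordered by their median reaction energies, each with that median and, behind it, the median of how far the bonds have come at its saddle points: a 1,3-dipolar cycloaddition of a nitrile sulfide to an alkene, 410 steps: -33.6 kcal/mol, 27%; a 1,3-dipolar cycloaddition of a sulfine (a thiocarbonyl oxide) to an alkene, 299 steps: -30.6 kcal/mol, 37%; this step's class, 382 steps: +0.9 kcal/mol, 36%. A next step of this step's class has 13 points to allow for around the class's median: eight of ten or more of its steps keep within that; less far the lower that next step's reaction energy. At the more reliable ωB97M-V/def2-TZVP the median reaction energy for this step's class would be about -5 kcal/mol in place of +0.9 kcal/mol, so over half of the steps counted for it are downhill, not uphill. At ωB97M-V/def2-TZVP the median reaction energy for the 1,3-dipolar cycloaddition of a nitrile sulfide to an alkene would be about -44 kcal/mol in place of -33.6 kcal/mol. At ωB97M-V/def2-TZVP the median reaction energy for the 1,3-dipolar cycloaddition of a sulfine to an alkene would be about -27 kcal/mol in place of -30.6 kcal/mol.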